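`C[C@:1]1([C:5](=O)c2ccc(Br)cc2)[CH:6]=[CH:4][CH:3]=[CH:7]1`

If the group on C5 is all that changes in a shift of that carbon around a five-membered ring, what goes along with the barrier from member to member?

A sceptic starts with what the drawing alone can establish, and the 4-bromophenyl member serves as the model: `C[C@:1]1([C:5](=O)c2ccc(Br)cc2)[CH:6]=[CH:4][CH:3]=[CH:7]1>>C[C:1]1=[CH:7][CH:3]=[CH:4][C@@H:6]1[C:5](=O)c1ccc(Br)cc1`. Its reactant, `C[C:1]1([C:5](=O)c2ccc(Br)cc2)[CH:6]=[CH:4][CH:3]=[CH:7]1`, has a ring of five carbons, C1, C6, C4, C3 and C7. C1 has four carbon neighbours: the methyl group, the carbonyl carbon C5, and the ring atoms C6 and C7. The two ring double bonds are C6-C4 and C3-C7, joined through C4-C3. In the product, `C[C:1]1=[CH:7][CH:3]=[CH:4][C@@H:6]1[C:5](=O)c1ccc(Br)cc1`, C5 is bonded to C6, which keeps its hydrogen, and C1 has become part of a double bond. C5-C6 forms and C5-C1 breaks. C1-C7 rises to a double bond, C4-C3 rises to a double bond, C6-C4 drops to a single bond, and C3-C7 drops to a single bond. C1 and C6 are neighbours in the ring, so the carbonyl carbon moves by one position. All of this is common to the four members: the same ring, the same methyl group on C1, the same atom in transit, the same ring atom receiving it.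

What, then, differs? The difference lies in the group attached to C5, directly on the atom that exchanges one ring partner for another. The other three reactants are `CC(C)[C:5](=O)[C:1]1(C)[CH:6]=[CH:4][CH:3]=[CH:7]1`, with an isopropyl group there, `C[C:1]1([C:5](=O)C(F)(F)F)[CH:6]=[CH:4][CH:3]=[CH:7]1`, with a trifluoromethyl group, and `C[C:1]1([C:5](=O)c2c(F)c(F)c(F)c(F)c2F)[CH:6]=[CH:4][CH:3]=[CH:7]1`, with a pentafluorophenyl group. As drawn, the members fall into two pairs. In the 4-bromophenyl and pentafluorophenyl members, C5 is bonded to a carbon of a six-membered ring. In the isopropyl and trifluoromethyl members, C5 is bonded to a single carbon that carries three other atoms. A second grouping cuts across the first: the trifluoromethyl and pentafluorophenyl members carry fluorine, whereas the 4-bromophenyl member has a bromine on the ring carbon opposite the point of attachment, and the isopropyl member has no halogen at all.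

Does either grouping show up in the barriers? That question needs numbers, and numbers need a definition. Before any energy appears, the ground has to be fixed: unless something else is named, an energy here is an electronic energy at ωB97M-V/def2-TZVP on geometries from B3LYP-D3(BJ)/def2-SVP in the gas phase, and a barrier is counted from the reactant at its lowest located minimum.

How high, then, is the climb for each member? In the calculation, in rising order of the barrier in electronic energy above the reactant at its lowest located minimum at ωB97M-V/def2-TZVP//B3LYP-D3(BJ)/def2-SVP in the gas phase: the pentafluorophenyl member, 20.2 kcal/mol, and the isopropyl member, 21.1 kcal/mol, about the same; the 4-bromophenyl member, 22.4 kcal/mol; the trifluoromethyl member, 24.3 kcal/mol.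

How wide is the spread across the series? The computed barriers cover a range of 4.1 kcal/mol between the lowest and the highest value of the barrier in electronic energy above the reactant at its lowest located minimum at ωB97M-V/def2-TZVP//B3LYP-D3(BJ)/def2-SVP in the gas phase in the series. Beside it stands a range of 3.3 kcal/mol between the lowest and the highest value of the barrier in electronic energy above the reactant at its lowest located minimum at B3LYP-D3(BJ)/def2-SVP in the gas phase in the series.

An order of barriers names no partner for itself, and each candidate has to be examined separately. Three things remain to be known: how the two sides of the step compare, how the charge is placed at the saddle point, and how long the two reacting distances are there.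

Take the two sides of the step to begin with. What does each member's shift amount to in energy, from the relaxed reactant to the relaxed product? As computed, in rising order of the reaction energy in electronic energy between the separate, relaxed molecules of the two sides at ωB97M-V/def2-TZVP//B3LYP-D3(BJ)/def2-SVP in the gas phase: the 4-bromophenyl member, -4.2 kcal/mol; the trifluoromethyl member, -2.6 kcal/mol, and the isopropyl member, -2.0 kcal/mol, and the pentafluorophenyl member, -1.6 kcal/mol, about the same.

Now the saddle point itself, and here a definition is again needed: by bond order is meant the Wiberg bond order in the IAO basis, by charge the IAO charge, at B3LYP-D3(BJ)/def2-SVP. What charge does the carbonyl carbon carry while it is passing from one ring atom to the next? For the atom in transit, in rising order of the charge on C5 at the transition state: the trifluoromethyl member, 0.31 e; the 4-bromophenyl member, 0.37 e, and the pentafluorophenyl member, 0.37 e, and the isopropyl member, 0.39 e, about the same.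

And the two ring atoms between which it travels? One member from each pair of the drawing can be put to the test. The calculation has C1 with a charge of 0.01 e at the transition state of the 4-bromophenyl member, beside C6 with a charge of -0.16 e. For the other pair, take the trifluoromethyl group on C5, with C1 with a charge of 0.01 e at the transition state of the trifluoromethyl member, beside C6 with a charge of -0.15 e.

One question about geometry is still open. Where on the path does the saddle point stand? The transition state is central in all four members.

How long are the two reacting distances in each member? For the pair with a six-membered ring on C5, C5-C6 at the transition state of the 4-bromophenyl member, 1.90 Å, and C5-C1, 1.90 Å, are about the same, and C5-C6 at the transition state of the pentafluorophenyl member, 1.83 Å, and C5-C1, 1.83 Å, are about the same. For the pair with a single carbon there, C5-C6 at the transition state of the isopropyl member, 1.93 Å, and C5-C1, 1.94 Å, are about the same, and C5-C6 at the transition state of the trifluoromethyl member, 1.79 Å, and C5-C1, 1.80 Å, are about the same. One member has a fact of its own to add: at the transition state of the pentafluorophenyl member, C5-C6 and C5-C1 are about equally far along.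

Does the barrier go along with the C5-C1 distance at the transition state?

Among the four members, in three of the four pairs that differ in both, the lower barrier in electronic energy above the reactant at its lowest located minimum at ωB97M-V/def2-TZVP//B3LYP-D3(BJ)/def2-SVP in the gas phase goes with the longer C5-C1 distance at the transition state, in the other one with the shorter; in one further pair the barrier differs though that distance does not.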